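What sits on the reacting atoms? In the reactant `N[C:7](O)([OH:2])[C:9](=[O:3])[CH3:4]` the carbon C7 carries an amino group and two hydroxyl groups, one of them O2 with its hydrogen H2. C7 is bonded to the ketone carbon C9, which bears the carbonyl oxygen O3 and the methyl carbon C4. H4 is one of the hydrogens on C4.

Which bonds have to change? The products are `N[C:7](O)=[O:2]` and `[OH:3][CH:9]=[CH2:4]`. C7-C9 breaks, and that divides the molecule in two. O2-H2 breaks and O3-H2 forms, so H2 is found on the other oxygen in the product. C4-H4 breaks and C9-H4 forms, so H4 sits on the neighbouring carbon. As drawn, C7-O2 rises to a double bond, C4-C9 rises to a double bond, and C9-O3 drops to a single bond.

What would one expect from the structures alone? The forecaster reasoned that the lone pairs of nitrogen and oxygen on C7 would feed the developing carbonyl group there, so that C7 should let go of C9 readily. It expected the carbon-carbon bond to be the most advanced change and clearly stretched. The forecaster thought that a proton between two oxygens would move easily once the heavy atoms had opened, so H2 should be only moderately displaced from O2. The forecaster argued that the shift of H4 between adjacent carbons, coupled into the same saddle point, would be costly. It therefore expected a barrier above that of a plain hydrogen transfer through a six-membered ring.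

How long are the changing bonds at the saddle point? The calculation gives 1.52 Å for O3-H2 and 1.17 Å for C9-H4 and 1.04 Å for O2-H2 and 1.93 Å for C7-C9 and 1.69 Å for C4-H4 at the transition state. On the breaking bond to H2: the forecast of 1.15 Å for O2-H2 is 0.11 Å longer than the calculated value and counts as a hit. On the breaking carbon-carbon bond: the forecast of 2.05 Å for C7-C9 is 0.12 Å longer than the calculated value and counts as a hit.

How far has each bond come? For what comes next, by bond order is meant the Wiberg bond order in the IAO basis, by charge the IAO charge, at B3LYP-D3(BJ)/def2-SVP on the data set's geometries. For the transfer of H2 the calculation gives this: O2-H2 stands at 20% of its change in bond order at the transition state, and O3-H2 stands at 21% of its change in bond order. For the bond that joins the two fragments, C7-C9 stands at 46% of its change in bond order. On these two breaking bonds: the blind forecast that C7-C9 would be further along than O2-H2 at the transition state holds: C7-C9 is further along than O2-H2 at the transition state.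

Where does H4 stand? For this hydrogen, C4-H4 stands at 75% of its change in bond order at the transition state, and C9-H4 stands at 63% of its change in bond order. Set against the carbon-carbon cleavage, at the transition state, C7-C9 is less advanced than C4-H4, and C9-H4 is further along than C7-C9 at the transition state. The forecast that the carbon-carbon bond would be the most advanced change therefore does not hold.

What of the bonds that only change their order? The calculation finds a bond order of 1.11 for C7-O2 at the transition state, a bond order of 1.35 for C4-C9 and a bond order of 1.39 for C9-O3.

How does the saddle point look as a whole? Over the five bonds, the several forming and breaking bonds have made 45% of their change in bond order on average, and the transition state is central. The spread among them is expressed by a synchronicity of 0.73 at the transition state.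

How high is the barrier? For the energies, the level is B3LYP-D3/TZVP in the gas phase and the energies are given in electronic energy, unless something else is named; a barrier is counted from the reactant as the data set optimised it on its own. The RGD1 data set reports no path followed from this saddle point at a DFT level; it assigned the saddle point to this reaction with a trained classifier; the energies, at B3LYP-D3/TZVP, are the set's own, and the bond orders and charges are ours, at B3LYP-D3(BJ)/def2-SVP on the set's geometries. The calculation gives a barrier of 80.4 kcal/mol in electronic energy at B3LYP-D3/TZVP in the gas phase (above the reactant as the data set optimised it on its own). On this height: the blind forecast of 62.0 kcal/mol for the barrier in electronic energy at B3LYP-D3/TZVP in the gas phase (above the reactant as the data set optimised it on its own) lies 18.4 kcal/mol under the calculated value.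

How do the two sides compare? The calculation gives a reaction energy of 10.3 kcal/mol in electronic energy at B3LYP-D3/TZVP in the gas phase (between the molecules of the two sides, each as the data set optimised it on its own). For the way back it gives a 70.2 kcal/mol reverse barrier in electronic energy at B3LYP-D3/TZVP in the gas phase (above the separate products, each as the data set optimised it on its own).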